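Look with me at the two molecules before any energy comes up. The first is `Br[C:6](=[CH2:8])[CH:7]=[O:4]`. What sits on its reacting atoms? C6 carries the bromine, C8 is a methylene end doubly bonded to C6, and C7 is the aldehyde carbon with O4 on it. The second is `CCO[CH:1]=[CH2:9]`. Here C1 bears the ethoxy group and C9 is the methylene end of the double bond.

Now the product, `CCO[C@@H:1]1[CH2:8][C:6](Br)=[CH:7][O:4][CH2:9]1`. Which bonds are new? C8-C1 forms and O4-C9 forms, so a ring of six atoms is drawn in the product, with the ethoxy group still on C1 and the bromine still on C6. The other four bonds change their order. C6-C7 rises to a double bond. C8-C6 drops to a single bond, C7-O4 drops to a single bond, and C1-C9 drops to a single bond. At the saddle point the reacting atoms form a ring of six atoms, and its shape is exo.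

How high is the climb to that saddle point, and what does the step give back? Before any number you need the convention: energies are given in electronic energy at B3LYP-D3(BJ)/def2-SVP in the gas phase, unless something else is named, and a barrier is counted from the separated molecules. All geometries, the saddle point and the minima on both sides, were optimised at B3LYP-D3(BJ)/def2-SVP; every other level is a single point on them. For the geometry's own level the calculation finds a barrier in electronic energy above the separated molecules at B3LYP-D3(BJ)/def2-SVP in the gas phase that comes to 24.3 kcal/mol. The step ends with a -28.0 kcal/mol reaction energy in electronic energy between the separate, relaxed molecules of the two sides at B3LYP-D3(BJ)/def2-SVP in the gas phase.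

What does a different level say of the same step? Take the next one by name, and you get a barrier in electronic energy above the separated molecules at M06-2X/6-31G(d)//B3LYP-D3(BJ)/def2-SVP in the gas phase that comes to 26.4 kcal/mol. As a shift, set against B3LYP-D3(BJ)/def2-SVP, M06-2X/6-31G(d)//B3LYP-D3(BJ)/def2-SVP raises the barrier, counted from the separated molecules, by 2.1 kcal/mol, both in electronic energy in the gas phase. Its value for the whole step is a -34.2 kcal/mol reaction energy in electronic energy between the separate, relaxed molecules of the two sides at M06-2X/6-31G(d)//B3LYP-D3(BJ)/def2-SVP in the gas phase.

And with the other basis set in its name? Now the computed result is a barrier in electronic energy above the separated molecules at M06-2X/def2-TZVP//B3LYP-D3(BJ)/def2-SVP in the gas phase that comes to 31.1 kcal/mol. Here set against B3LYP-D3(BJ)/def2-SVP, M06-2X/def2-TZVP//B3LYP-D3(BJ)/def2-SVP raises the barrier, counted from the separated molecules, by 6.9 kcal/mol, both in electronic energy in the gas phase. Beside it stands a -28.5 kcal/mol reaction energy in electronic energy between the separate, relaxed molecules of the two sides at M06-2X/def2-TZVP//B3LYP-D3(BJ)/def2-SVP in the gas phase.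

One level remains. It yields a barrier in electronic energy above the separated molecules at PBE0-D3(BJ)/def2-TZVP//B3LYP-D3(BJ)/def2-SVP in the gas phase that comes to 25.7 kcal/mol, and for the step a -31.3 kcal/mol reaction energy in electronic energy between the separate, relaxed molecules of the two sides at PBE0-D3(BJ)/def2-TZVP//B3LYP-D3(BJ)/def2-SVP in the gas phase. For the shift, set against B3LYP-D3(BJ)/def2-SVP, PBE0-D3(BJ)/def2-TZVP//B3LYP-D3(BJ)/def2-SVP raises the barrier, counted from the separated molecules, by 1.4 kcal/mol, both in electronic energy in the gas phase.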